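`Fc1ccccc1/[CH:1]=[CH:3]\[CH2:7][N:2]=[N+:6]=[N-:4]`

To be made, N4-C1; to be broken, N2-C7: that is what the step `Fc1ccccc1/[CH:1]=[CH:3]\[CH2:7][N:2]=[N+:6]=[N-:4]>>Fc1ccccc1[C@@H:1]([N:4]=[N+:6]=[N-:2])[CH:3]=[CH2:7]` asks of its atoms. As drawn, from left to right, this step is a [3,3]-sigmatropic shift of an allylic azide (Winstein rearrangement). In the reactant, the chain of three nitrogens N2, N6, N4 is attached through N2 to the methylene carbon C7. C7 is joined to C3, and C3 is double-bonded to C1, the carbon that bears the fluorophenyl ring. In the product, N4 is bonded to C1, N2 is the terminal atom of the chain, and C7 is a terminal methylene carbon. C3-C1 drops to a single bond, and C7-C3 rises to a double bond. N6 stands at the centre of the chain on both sides.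

The saddle point and the minima on both sides of it were optimised at B3LYP-D3(BJ)/def2-SVP in the gas phase; every other level in this discussion is a single point on those geometries. How high is the barrier at the geometry's own level? What does each single point give on those structures, and what reaction energy goes with it? How far does each barrier lie from the value at the geometry's own level? The discussion stays with this one saddle point. Unless the sentence names something else, read every energy as electronic energy at B3LYP-D3(BJ)/def2-SVP in the gas phase and every barrier as measured from the reactant at its lowest located minimum.

In the calculation, the step has a barrier of 27.9 kcal/mol above the reactant at its lowest located minimum, in electronic energy at B3LYP-D3(BJ)/def2-SVP in the gas phase. The first single point gives a barrier of 27.6 kcal/mol above the reactant at its lowest located minimum, in electronic energy at B3LYP/6-31G(d)//B3LYP-D3(BJ)/def2-SVP in the gas phase. The second single point gives a barrier of 30.3 kcal/mol above the reactant at its lowest located minimum, in electronic energy at M06-2X/6-31G(d)//B3LYP-D3(BJ)/def2-SVP in the gas phase. The third single point gives a barrier of 30.6 kcal/mol above the reactant at its lowest located minimum, in electronic energy at M06-2X/6-311+G(d,p)//B3LYP-D3(BJ)/def2-SVP in the gas phase. The last single point gives a barrier of 32.7 kcal/mol above the reactant at its lowest located minimum, in electronic energy at ωB97X-D/def2-TZVP//B3LYP-D3(BJ)/def2-SVP in the gas phase.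

Now the reaction energies, level by level in the same sequence. The computed step has a 2.7 kcal/mol reaction energy between the reactant and the product, each at its lowest located minimum, in electronic energy at B3LYP-D3(BJ)/def2-SVP in the gas phase. Next comes a 4.0 kcal/mol reaction energy between the reactant and the product, each at its lowest located minimum, in electronic energy at B3LYP/6-31G(d)//B3LYP-D3(BJ)/def2-SVP in the gas phase. The second single point brings a 2.0 kcal/mol reaction energy between the reactant and the product, each at its lowest located minimum, in electronic energy at M06-2X/6-31G(d)//B3LYP-D3(BJ)/def2-SVP in the gas phase. The third single point brings a 1.4 kcal/mol reaction energy between the reactant and the product, each at its lowest located minimum, in electronic energy at M06-2X/6-311+G(d,p)//B3LYP-D3(BJ)/def2-SVP in the gas phase. The last single point brings a 2.0 kcal/mol reaction energy between the reactant and the product, each at its lowest located minimum, in electronic energy at ωB97X-D/def2-TZVP//B3LYP-D3(BJ)/def2-SVP in the gas phase.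

That leaves the distance of each barrier from the value at the geometry's own level. For the first single point, going from B3LYP-D3(BJ)/def2-SVP to B3LYP/6-31G(d)//B3LYP-D3(BJ)/def2-SVP, in electronic energy in the gas phase, moves the barrier, counted from the reactant at its lowest located minimum, by 0.3 kcal/mol: the two values count as about the same. For the second single point, going from B3LYP-D3(BJ)/def2-SVP to M06-2X/6-31G(d)//B3LYP-D3(BJ)/def2-SVP, in electronic energy in the gas phase, raises the barrier, counted from the reactant at its lowest located minimum, by 2.4 kcal/mol. For the third single point, going from B3LYP-D3(BJ)/def2-SVP to M06-2X/6-311+G(d,p)//B3LYP-D3(BJ)/def2-SVP, in electronic energy in the gas phase, raises the barrier, counted from the reactant at its lowest located minimum, by 2.7 kcal/mol. For the last single point, going from B3LYP-D3(BJ)/def2-SVP to ωB97X-D/def2-TZVP//B3LYP-D3(BJ)/def2-SVP, in electronic energy in the gas phase, raises the barrier, counted from the reactant at its lowest located minimum, by 4.8 kcal/mol.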